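Which bonds have to be made and broken, atom by atom, in `C/[N+:2]([CH2-:6])=[CH:7]\C#N.COC[C:8]#[CH:9]>>COC[C:8]1=[CH:9][CH2:6][N:2](C)[C@H:7]1C#N`?

The step drawn here, read from left to right, is a 1,3-dipolar cycloaddition of an azomethine ylide to an alkyne.

Two bonds form, C7-C8 and C6-C9, each between a carbon of one molecule and a carbon of the other. N2-C7 drops from a double to a single bond, and C8-C9 drops to a double bond: it is the triple bond of the alkyne as drawn, and the double bond of the ring as drawn. No bond is marked as breaking, and every atom of both molecules ends up in the product.

What is the first molecule, `[CH2-:6]/[N+:2](C)=[CH:7]/C#N`? It is the ylide, a chain of three atoms with nitrogen in the middle. N2 carries the formal positive charge and a methyl group, and it stands between C6 and C7. C6 is a methylene end with the formal negative charge. C7 is drawn double-bonded to N2, and it carries one hydrogen.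

What does the ylide bear at its reacting atoms? The two carbon ends differ. C6 has only its two hydrogens, while C7 has a cyano group. The methyl group on N2 stands next to both ends.

What is the second molecule, `[CH:9]#[C:8]COC`? It is a terminal alkyne with a methyl ether at the far side of one methylene group. C9 is the terminal carbon and carries one hydrogen. C8 carries the methoxymethyl group.

Which end meets which? C7, the carbon with the cyano group, joins C8, the carbon with the methoxymethyl group. C6, the methylene end, joins C9, the carbon with the hydrogen. The two groups therefore stand on neighbouring ring atoms in the product.

What does the product look like, `COC[C:8]1=[CH:9][CH2:6][N:2](C)[C@H:7]1C#N`? Its ring has five atoms as drawn: N2, C6, C9, C8 and C7. C8 and C9 share the ring's double bond. N2 keeps its methyl group and has no formal charge, and C6 is a plain ring methylene. C7 is a stereocentre, with N2, C8, the cyano group and a hydrogen around it.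

Counted from the complex of the two partners, the energies are electronic, at B3LYP-D3(BJ)/def2-SVP in the gas phase; how far a bond has come is measured by the share made of its change in Wiberg bond order from end to end of the path. The step has a barrier of 4.7 kcal/mol and a reaction energy of -67.6 kcal/mol. The saddle point in numbers: C7-C8 2.52 Å (bond order 0.18) and C6-C9 2.36 Å (bond order 0.25).

21%: so far, on the mean, the two forming bonds have come at the saddle point; over 123 steps of the class, computed alike, the median is 21%, and the middle eight tenths run from 15% to 23%: this step lies inside that span. These steps split at their median reaction energy, -67.2 kcal/mol: the more downhill half has its saddle points at a median of 19%, the other half at 22%: in this class the bonds have come less far at the saddle points of the more downhill steps; this step is of the more downhill half. Beside two other classes computed alike, from the most downhill on, each with its median reaction energy and the median of how far the bonds have come at its saddle points: this step's own class, 123 steps: -67.2 kcal/mol, 21%; 209 steps of the kind a four-electron ring opening of a 2H-oxete: -27.6 kcal/mol, 48%; 54 steps of the kind an ester pyrolysis (syn elimination of an acid from a carboxylic or carbonic ester): +9.6 kcal/mol, 53%. Within 6 points of the median of this step's class: there lie eight of ten or more of its steps, and so much a next step of the class has to allow for; less far the more downhill that next step is.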